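Question: which bonds change when the two molecules of this step combine, and what correction and what margin belong to its barrier?

The ketene, `O=[C:8]=[CH:6]Cl`, carries a chlorine and a hydrogen on C6. Next to it, C8 bears the oxygen through a double bond and has no hydrogen, which leaves C8 with two double bonds. The alkene, `C1CO[CH:1]=[CH:4]C1`, is a six-membered ring of five carbons and one oxygen. Its double bond joins C1 and C4. C1 carries a hydrogen and the ring oxygen, and C4 carries a hydrogen and a ring methylene group. Two further methylene groups complete the ring between that group and the oxygen. The product as drawn is `O=[C:8]1[C@@H:6](Cl)[C@@H:1]2OCCC[C@H:4]12`.

As drawn, from left to right, this step is a [2+2] cycloaddition of a ketene with an alkene to a cyclobutanone.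

Two bonds form, and each joins a carbon of the ketene to a carbon of the alkene. C6 bonds to C1, the alkene carbon that bears the ring oxygen, and C6-C1 is a new bond. C8 bonds to C4, and C8-C4 is a new bond. In the ketene, C6-C8 drops to a single bond. In the alkene, C4-C1 drops to a single bond. No bond breaks in the structures as drawn.

New in the product is a four-membered carbon ring, the cyclobutanone, which shares C1-C4 with the six-membered ring of the alkene. C8 is now its carbonyl carbon. C6, C1 and C4 are each drawn with a defined configuration, C6 with the chlorine and C1 with the ring oxygen.

In this class two molecules meet at the saddle point; level, geometries and harmonic frequencies: B3LYP-D3(BJ)/def2-SVP, gas phase; both barriers count from the separated molecules. The energy that vibrations keep at absolute zero, the zero-point energy, differs between starting point and saddle point: that difference is added. A correction of +1.6 kcal/mol leads from 8.1 kcal/mol in electronic energy to 9.7 kcal/mol with zero-point energy. 86 reactions of the class are counted: their median correction is +1.4 kcal/mol, and four of five run from +0.9 kcal/mol to +1.9 kcal/mol. What to try on a further reaction of the class: add 1.4 kcal/mol, allow a margin of 0.5 kcal/mol; at least four cases in five stayed inside that. For this reaction the sum is 9.5 kcal/mol, the computed barrier 9.7 kcal/mol: a gap of 0.2 kcal/mol, inside the margin.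

How often such an estimate holds was counted on some computed cases of the class; for further cases it may hold less often.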